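On the left of `O=[S@:7]1[CH2:4][CH:1]=[CH:6][C@@H:8](C2CC2)[O:9]1>>O=[S:7]=[O:9].C1CC1/[CH:8]=[CH:6]/[CH:1]=[CH2:4]`, C8 is bonded to O9 and carries a cyclopropyl group and one hydrogen, C4 is a methylene group bonded to S7, and S7 carries a doubly bonded oxygen that bears no label.

As drawn, from left to right, this step is a retro-hetero-Diels-Alder loss of sulfur dioxide from a sultine to a diene.

The reactant is a six-membered ring made of S7, C4, C1, C6, C8 and O9, with a carbon-carbon double bond between C1 and C6, each of these two carbons bearing one hydrogen. S7 and C8 are both drawn as stereocentres. On the right stand two separate molecules. One is sulfur dioxide, in which S7 holds O9 and the unlabelled oxygen, each by a double bond. The other is an open chain of four carbons in the order C4, C1, C6, C8, with C4 as a terminal methylene and the cyclopropyl group on C8 at the far end. Two bonds break: C4-S7 and C8-O9. C4-C1 rises to a double bond. C6-C8 rises to a double bond as well, drawn trans. C1-C6 drops to a single bond. O9-S7 rises to a double bond.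

By reaction energy is meant the difference between the separate, relaxed molecules of the two sides; both levels are run on one set of geometries, from B3LYP-D3(BJ)/def2-SVP; electronic energies in the gas phase are used throughout. The reaction energy of this step is 13.6 kcal/mol at B3LYP-D3(BJ)/def2-SVP, 2.8 kcal/mol at B3LYP-D3(BJ)/def2-TZVP; the shift is -10.8 kcal/mol. For this class (326 counted steps), the shift has a median of -10.8 kcal/mol, eight of ten from -11.6 kcal/mol to -10.1 kcal/mol; this step is among those counted and lies inside that span. For a further step of this class, the reaction energy at B3LYP-D3(BJ)/def2-TZVP is estimated as the one at B3LYP-D3(BJ)/def2-SVP less 10.8 kcal/mol, allowing 0.8 kcal/mol (how far that span reaches from its median); the margin tells how well the one level can stand in for the other in this class, not how accurate either is. On this step 13.6 kcal/mol less 10.8 kcal/mol gives 2.8 kcal/mol, which is the value computed at B3LYP-D3(BJ)/def2-TZVP to the tenth.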